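Start with the bonds that have to be made and broken, and read them off the reaction as drawn: `C[C:8](=O)[C@:6]1(c2cccnc2)[CH:9]=[CH:7][CH:2]=[CH:4]1>>C[C:8](=O)[C@H:9]1[C:6](c2cccnc2)=[CH:4][CH:2]=[CH:7]1`. The step drawn here, read from left to right, is a [1,5]-sigmatropic shift of an acyl group around a cyclopentadiene ring. What are you looking at on the left? You see a five-membered carbon ring with one saturated carbon, C6, and four ring carbons that each bear one hydrogen: C9, C7, C2 and C4. C9 and C4 are the two ring neighbours of C6. The ring double bonds are C9-C7 and C2-C4. Beyond its two ring bonds, C6 carries two groups. One is an acetyl group, attached through its carbonyl carbon, C8. The other is a pyridine ring whose nitrogen stands meta to C6.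

Which bond is made? C8-C9 forms, so C8 is now bonded to a ring neighbour of C6. And which is broken? C8-C6 breaks. C8 keeps its methyl group and its oxygen throughout, and the pyridine ring stays on C6. What happens to the rest of the five-membered ring? Four bonds change their order, all of them between ring carbons. C6-C4 rises to a double bond. C7-C2 rises to a double bond. C9-C7 drops to a single bond. C2-C4 drops to a single bond.

What is new in the product? C9 is now the saturated ring carbon, and it bears its hydrogen and the acetyl group, with four different groups around it. C6 is now a doubly bonded ring carbon, and its one substituent is the pyridine ring.

B3LYP-D3(BJ)/def2-SVP, gas phase, for energies, geometries and harmonic frequencies alike; in this class one molecule passes through the saddle point, and both barriers count from the reactant at its lowest located minimum. Added here is the change in zero-point energy, the energy that a molecule's vibrations keep even at absolute zero. In electronic energy 15.5 kcal/mol, with zero-point energy 14.7 kcal/mol: this reaction's correction comes to -0.8 kcal/mol. 145 reactions counted for the class: a median correction of -1.0 kcal/mol, four in five between -1.5 kcal/mol and -0.8 kcal/mol. Among these reactions a correction of -1.0 kcal/mol brought the electronic barrier to the one with zero-point energy, within a margin of 0.5 kcal/mol, in at least four cases in five. Here: 15.5 kcal/mol less 1.0 kcal/mol leaves 14.5 kcal/mol, against 14.7 kcal/mol computed: 0.2 kcal/mol apart, inside the margin.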